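`C[C@H]1OC2(CCN(C)CC2)C[C:9]1=[O:5].[FeH2:8]<-1<-2(<-[NH:6](CC[P:4]2(C)C)CC[P:7]1(C)C)<-[C-]#[O+]`

Start with what survives the step: the spiro frame comes through whole, with its five-membered ring holding oxygen and the methyl-bearing carbon and its six-membered ring holding the methylated amine, as does the iron fragment with its pincer, carbon monoxide and H8a. Here is the step: `C[C@H]1OC2(CCN(C)CC2)C[C:9]1=[O:5].[FeH2:8]<-1<-2(<-[NH:6](CC[P:4]2(C)C)CC[P:7]1(C)C)<-[C-]#[O+]>>C[C@H]1OC2(CCN(C)CC2)C[C@H:9]1[O-:5].[FeH+:8]<-1<-2(<-[C-]#[O+])<-[NH:6](CC[P:4]1(C)C)CC[P:7]2(C)C`. Arrows in the drawing mark ligands that give both electrons of the bond. Both geometries and energies stem from OrbMol v2, a neural network potential. At the start the two molecules form one complex. This is a single step of the cycle, from a complex taken as already formed. The ligands of Fe8 at the start include carbon monoxide and an amine pincer with two dimethylphosphino arms, and Fe8 also carries the hydrides H8a and H8b. On the other partner, C9 is the ketone carbon of the five-membered ring, double-bonded to O5. The drawing shows a hydride transfer from iron to a carbonyl carbon, which gives an ion pair. As drawn, C9-H8b forms while Fe8-H8b breaks.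

The forecaster was given the structures, the type of step, the method and a remark on the start, and no number. The forecaster read H8b as sitting on an electron-rich iron, fed by the phosphine arms and the amine, with H8a probably opposite it and pushing hard against that bond, while the lone carbon monoxide withdrew too little to offset this. It took C9 as fairly electrophilic, thanks to inductive pull from the ring oxygen on the neighbouring carbon, with some hindrance from the methyl-bearing carbon and little role for the remote basic amine. It then reasoned that H6 hydrogen-bonded to O5, steering the carbonyl towards H8b and tightening as charge built on O5, and it judged that this pointed to a modest barrier. Separating charge in the gas phase was normally costly, it reasoned, but these ions stayed in contact, the alkoxide held by attraction to the cation and by H6, the cation supported by the remaining hydride opposite its vacant site. It judged that gaining a strong carbon-hydrogen bond while losing the carbonyl pi bond put the products slightly above the start, provided that iron and oxygen did not collapse together. With the step close to thermoneutral, it placed the saddle point roughly central and slightly early, with the iron-hydrogen bond stretched and C9-H8b still long.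

Now the calculation. OrbMol v2 aims to copy ωB97M-V/def2-TZVPD; a small network trained at this level on similar steps corrected the electronic energies. All three points were computed with paired spins, as a singlet. The electronic energies include no zero-point energy, while a hydrogen moves in this step. How steep is the climb, then? Gas-phase electronic energy is meant, measured from the starting minimum. Taking H8b across costs a climb of 9.4 kcal/mol to the saddle point. The start is one located arrangement of the partners, in one conformer, which need not be the lowest. The guess for the barrier, 11.0 kcal/mol, came out 1.6 kcal/mol too high. Counted from the start, the final form is 2.5 kcal/mol higher, which leaves 6.9 kcal/mol for the reverse step. The guess for the end minus the start, 3.0 kcal/mol, proved 0.5 kcal/mol too high.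

Next comes the geometry, atom by atom, starting with the hydrogen in transit. C9-H8b is 1.67 Å in the transition structure; for C9-H8b in the transition structure the forecast came to 1.60 Å, 0.07 Å too short. Fe8-H8b is 1.65 Å at the saddle; the guess of 1.70 Å for Fe8-H8b at the saddle lay 0.05 Å too long. On the carbonyl side, O5···H6 is 1.78 Å at the saddle point, and O5-C9 reads 1.24 Å in the transition state. At the saddle point N6-H6 stands at 1.03 Å. Around the metal, Fe8-N6 is 2.07 Å at the saddle point, and Fe8-H8a is 1.54 Å in the transition structure. Fe8-P4 is 2.18 Å at the transition state, and Fe8-P7 is 2.18 Å at the transition state.

For the end of the step, keep both hydrogens in mind. At the end H8b still bridges to Fe8, though no bond is drawn. H6 stays on N6, and at the end it holds O5 in an ion pair, and its own move was not followed. Bond lengths at the start and the end are left out, as too few were checked.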